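The 4-pyridyl member: `CO[C:4]1=[N:1][C@H:3](c2ccncc2)[CH2:6]1>>CO[C:4](/[N:1]=[CH:3]/c1ccncc1)=[CH2:6]`. The 1,3-dioxolan-2-yl member: `CO[C:4]1=[N:1][C@H:3](C2OCCO2)[CH2:6]1>>CO[C:4](/[N:1]=[CH:3]/C1OCCO1)=[CH2:6]`. The two reactions drawn here belong to one class: read from left to right, each is a four-electron ring opening of a 1-azetine.

One change separates the two structures: the ring attached to C3, a pyridine ring in the 4-pyridyl member and a five-membered ring with two oxygens in the 1,3-dioxolan-2-yl member. The pyridine ring is joined through the carbon opposite its nitrogen, the five-membered ring through the carbon between its two oxygens. The rest of the drawing is shared. Each reactant is a four-membered ring of C4, N1, C3 and C6. C4 carries a methoxy group and is double-bonded to N1. C6 is a methylene linking C4 and C3. C3 also carries one hydrogen and is a stereocentre as drawn.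

In both members C6-C3 breaks, and no bond appears between atoms that were unbonded. The changed group sits directly on C3, an atom that loses a bond here. C4-N1 drops to a single bond, while C6-C4 and N1-C3 each rise to a double bond. Each product is an open chain: methylene C6 is double-bonded to C4, which holds the methoxy group and N1, and N1 is double-bonded to C3. C4 and the changed group are drawn on opposite sides of that last double bond.

At 1.0 kcal/mol or less a gap counts as too close to call; both kinds of energy rest on the geometries computed at B3LYP-D3(BJ)/def2-SVP, and the harmonic frequencies are computed there too; the numbers compared are barriers at B3LYP-D3(BJ)/def2-SVP in the gas phase; the zero of both barriers is the reactant at its lowest located minimum; 298.15 K and 1 atm, ideal gas, are the conditions of the free energies. In electronic energy, the 4-pyridyl member has a barrier of 29.9 kcal/mol and the 1,3-dioxolan-2-yl member one of 38.1 kcal/mol: the two lie 8.2 kcal/mol apart, and the 4-pyridyl member has the lower barrier. For the 4-pyridyl member the barrier in free energy is 28.5 kcal/mol, for the 1,3-dioxolan-2-yl member it is 35.6 kcal/mol: the two lie 7.1 kcal/mol apart, and the 4-pyridyl member has the lower barrier. Going from electronic energy to free energy, the barrier of the 4-pyridyl member moves by -1.4 kcal/mol, that of the 1,3-dioxolan-2-yl member by -2.5 kcal/mol; the gap, the 1,3-dioxolan-2-yl member's barrier less the 4-pyridyl member's, goes from +8.2 kcal/mol to +7.1 kcal/mol: a move of 1.1 kcal/mol. Taking the counted pairs of the class together, 399 pairs of 336 reactions, barriers move by 1.6 kcal/mol in the median, gaps by 0.3 kcal/mol, each taken without its sign; in eight of ten pairs the gap moves by 0.7 kcal/mol at most; the order that is called in electronic energy, in 266 pairs, stands in free energy in 251, is turned round in none and is too close to call in 15; this pair is among those counted. Turning to a further pair of the class, carry the gap over from electronic energy to free energy unchanged and allow 0.7 kcal/mol, which covers eight cases of ten; a single barrier is another matter: its median move, 1.6 kcal/mol, is at least twice the gap's, 0.3 kcal/mol; none of these numbers says how accurate the harmonic treatment is. This pair's own move of the gap, 1.1 kcal/mol, lies beyond the 0.7 kcal/mol of eight in ten; the order of the two holds, with the 4-pyridyl member the lower in electronic energy as in free energy.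

How often such an estimate holds was counted on some computed cases of the class; for further cases it may hold less often.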